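The bonds that have to be made and broken are named here by the atom labels of the reaction as drawn, `O=[C:5]=[CH2:9].C[Si](C)(C)[C:3]#[CH:6]>>C[Si](C)(C)[C:3]1=[CH:6][CH2:9][C:5]1=O`. The step drawn here, read from left to right, is a [2+2] cycloaddition of a ketene with an alkyne to a cyclobutenone. Two bonds form, C9-C6 and C5-C3. Neither of the other two changes breaks a bond: each is a loss of bond order. C9-C5 is the carbon-carbon double bond of the ketene and drops to a single bond. C3-C6 is the carbon-carbon triple bond of the alkyne and is a double bond in the product.

The ketene `[CH2:9]=[C:5]=O` is unsubstituted, with two hydrogens on the methylene end C9. The central carbon C5 bears only C9 and an oxygen, to which it is doubly bonded. That carbon-oxygen double bond stands outside the list of changing bonds and passes into the product as drawn. The alkyne `[CH:6]#[C:3][Si](C)(C)C` is terminal: C6 bears one hydrogen, and C3 bears a trimethylsilyl group through a carbon-silicon bond, with three methyl groups on the silicon. The labels fix the pairing of the four reacting atoms: the methylene end C9 is joined to the hydrogen-bearing C6, and the central carbon C5 is joined to the silyl-bearing C3.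

The product `C[Si](C)(C)[C:3]1=[CH:6][CH2:9][C:5]1=O` has a new four-membered ring, closed by C9-C6 and C5-C3. C5 is now a ring ketone carbon, C3 and C6 are the ring's alkene carbons, with the silyl group on C3, and C9 is a ring methylene.

Barriers from the separated molecules, in electronic energy, in the gas phase, on geometries optimised at B3LYP-D3(BJ)/def2-SVP. This step's barrier is 30.7 kcal/mol at M06-2X/def2-TZVP and 29.9 kcal/mol at ωB97M-V/def2-TZVP: it moves by -0.8 kcal/mol. The 33 steps of its class computed alike show -0.8 kcal/mol in the median for that change, eight of ten between -1.4 kcal/mol and +0.3 kcal/mol: this step lies inside that span. What to allow for on a next step of this class computed alike: 1.1 kcal/mol around the barrier at M06-2X/def2-TZVP with the class's median added, as in eight of ten or more of these steps. On this step itself 30.7 kcal/mol with the median added gives 29.9 kcal/mol, 0.0 kcal/mol from the 29.9 kcal/mol at ωB97M-V/def2-TZVP: within that allowance; with nothing added the two barriers lie 0.8 kcal/mol apart; this step is one of the 33 steps counted.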